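Look at the reacting atoms of the two molecules and at what sits on them. In `COC(=O)[C:6](C#N)=[N+:5]=[N-:7]` you find C6 bearing a methyl ester group and a cyano group, and in `C[C:9]#[CH:2]` you find C9 bearing a methyl group and C2 bearing one hydrogen. The whole reaction, as drawn, is `COC(=O)[C:6](C#N)=[N+:5]=[N-:7].C[C:9]#[CH:2]>>COC(=O)[C@@:6]1(C#N)[N:5]=[N:7][CH:2]=[C:9]1C`. The step drawn here, read from left to right, is a 1,3-dipolar cycloaddition of a diazo compound to an alkyne.

Which atoms of the diazo compound take part? Three in a row: C6, then N5, then N7. C6 is double-bonded to N5, N5 carries the positive formal charge, and N7, at the end of the chain, carries the negative one. And the alkyne? Its two reacting atoms are C9 and C2, joined by a triple bond.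

Which new bonds do you have to draw? Two bonds form: C6-C9 joins the diazo carbon to the alkyne carbon with the methyl group, and N7-C2 joins the terminal nitrogen to the alkyne carbon with the hydrogen. What becomes of the old bonds? C6-N5 drops to a single bond, and C9-C2 drops to a double bond. N5-N7 is drawn double on both sides of the arrow. At the saddle point the reacting atoms form a ring of five atoms.

What is new in the product? It holds a five-membered ring and carries no formal charges. C6 is now a stereocentre bearing the ester group, the cyano group, N5 and C9, while C9 keeps its methyl group and C2 its hydrogen.

Geometries from B3LYP-D3(BJ)/def2-SVP; on them electronic energies in the gas phase, barriers from the separated molecules. This step's barrier reads 15.9 kcal/mol at B3LYP-D3(BJ)/def2-SVP and 19.4 kcal/mol at B3LYP-D3(BJ)/def2-TZVP, a move by +3.5 kcal/mol. In its class, 226 steps computed alike, the same change comes to +2.8 kcal/mol in the median and to between +1.8 kcal/mol and +4.6 kcal/mol in eight of ten: this step lies inside that span. A next step of this class computed alike: its barrier at B3LYP-D3(BJ)/def2-SVP plus the class's median, give or take 1.8 kcal/mol, is what to expect at B3LYP-D3(BJ)/def2-TZVP: it held in eight of ten or more of these steps. On this step itself 15.9 kcal/mol with the median added gives 18.7 kcal/mol, 0.7 kcal/mol from the 19.4 kcal/mol at B3LYP-D3(BJ)/def2-TZVP: within that allowance.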